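Exam question: for the reaction `[SH-:2].C[S@+:5](CC1CC1)[CH3:4]>>[SH:2][CH3:4].C[S:5]CC1CC1`, where on the path does the transition state lie, how high is the barrier, and how far have the two changing bonds gone at that point?

The bond to be made is S2-C4 and the bond to be broken is C4-S5. Read off the drawing, S2 is the sulfur of the anion `[SH-:2]`, which carries one hydrogen and a formal negative charge. S5 is the sulfur of the cation `C[S+:5]([CH3:4])CC1CC1`, which carries a formal positive charge and three carbon groups: two methyl groups, of which C4 is one, and a cyclopropylmethyl group. C4 is thus the carbon that changes partner: it is bonded to S5 on the left of the arrow and to S2 on the right. The two products are neutral: `[CH3:4][SH:2]` holds S2 and C4, and `C[S:5]CC1CC1` holds S5 with the remaining methyl group and the cyclopropylmethyl group. The three-membered ring appears unchanged on both sides of the arrow. The total charge of the pair is zero on both sides as well.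

As drawn, from left to right, this step is a bimolecular nucleophilic substitution at an onium salt by an anion. The path runs in one stage.

The height and the place of the transition state are the open matters, and they come from the calculation. Unless something else is named, barriers are counted from the complex of the two partners and given in electronic energy, in a conductor-like polarizable continuum model of acetonitrile, at B3LYP-D3(BJ)/ma-def2-SVP (with p functions on hydrogen); the geometries were optimised in that medium too. By bond order is meant the Wiberg bond order in the IAO basis, by charge the IAO charge.

The atoms to watch are S2, C4 and S5, and with them the two distances that join C4 to its two sulfur neighbours. At 23% of the stretch of the path in which the bonds change, the electronic energy at B3LYP-D3(BJ)/ma-def2-SVP (with p functions on hydrogen) in a conductor-like polarizable continuum model of acetonitrile is 13.7 kcal/mol above the complex of the two partners, with S2-C4 at 2.74 Å (bond order 0.18), C4-S5 at 2.07 Å (0.77).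

Where does the transition state lie? 44% of the stretch of the path in which the bonds change lies before the transition state.

How high does it stand? The climb comes out as a barrier of 17.9 kcal/mol at B3LYP-D3(BJ)/ma-def2-SVP (with p functions on hydrogen) in a conductor-like polarizable continuum model of acetonitrile, in electronic energy, above the complex of the two partners, next to a barrier of 23.6 kcal/mol at ωB97M-V/def2-TZVP//B3LYP-D3(BJ)/ma-def2-SVP (with p functions on hydrogen) in a conductor-like polarizable continuum model of acetonitrile, in electronic energy, above the complex of the two partners.

How far have S2-C4 and C4-S5 changed at that saddle point? At the transition state the two forming and breaking bonds stand, on average, at 46% of their change in bond order; under 40% counts as early and over 60% as late, so it is central; the per cent of the stretch measures something else, the place on the way.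

The next point to read lies on the other side of the transition state, at the same bonds S2-C4 and C4-S5. At 76% of the stretch of the path in which the bonds change, the electronic energy at B3LYP-D3(BJ)/ma-def2-SVP (with p functions on hydrogen) in a conductor-like polarizable continuum model of acetonitrile is 7.3 kcal/mol above the complex of the two partners, with S2-C4 at 2.20 Å (bond order 0.83), C4-S5 at 2.61 Å (0.15). At 76% of that stretch the path is not yet at its end: the energy there lies 21.6 kcal/mol above the minimum at the product end of the path. The calculation gives a reaction energy of -14.3 kcal/mol at B3LYP-D3(BJ)/ma-def2-SVP (with p functions on hydrogen) in a conductor-like polarizable continuum model of acetonitrile, in electronic energy, between the minima at the two ends of the path.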